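In `CC(=O)O/[CH:9]=[CH:7]\[CH:6]=[CH2:4].CC(=O)[C:5]#[CH:2]>>CC(=O)O[C@H:9]1[CH:7]=[CH:6][CH2:4][C:5](C(C)=O)=[CH:2]1` two new bonds have to be made, C4-C5 and C9-C2. Nothing in the drawing is broken outright. Instead, C4-C6 and C7-C9 drop to a single bond, C6-C7 rises to a double bond, and the triple bond C5-C2 ends as a double bond. C4 is the methylene end of the four-carbon chain, and C9 is the carbon at its other end, carrying the acetoxy group. C5 carries the acetyl group, and C2 is the alkyne carbon with a hydrogen on it. Read around the product, C9, C7, C6, C4, C5 and C2 make a six-membered ring.

The step drawn here, read from left to right, is a Diels-Alder reaction with an alkyne as the dienophile. Turning an acyl group about its bond to the alkyne carbon can give more than one saddle point, and only one of them is given here, so its barrier is not shown to be the lowest; in a check of twelve reactions of ester and ketone alkynes (b3lyp-d3bj with def2-svp, three starts each, one group turned) two or three were found, the next about as high as the lowest on ten.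

The saddle point and the minima on both sides were optimised at B3LYP-D3(BJ)/def2-SVP, and at the saddle point the reacting atoms form a ring of six atoms. Every other level named below is a single point on those geometries. How high is the barrier at each level? What reaction energy does each level give? And how wide is the gap between each level and the geometry's own?

Energies are given in electronic energy at B3LYP-D3(BJ)/def2-SVP in the gas phase and a barrier is counted from the separated molecules, unless something else is named. Where the geometries were found, the calculation gives a barrier that comes to 14.1 kcal/mol in electronic energy above the separated molecules at B3LYP-D3(BJ)/def2-SVP in the gas phase. Single points on these geometries then give a barrier that comes to 12.3 kcal/mol in electronic energy above the separated molecules at PBE0-D3(BJ)/def2-SVP//B3LYP-D3(BJ)/def2-SVP in the gas phase. The same functional with the other basis set yields a barrier that comes to 15.5 kcal/mol in electronic energy above the separated molecules at PBE0-D3(BJ)/def2-TZVP//B3LYP-D3(BJ)/def2-SVP in the gas phase. Turning to another functional, with the first basis set again, the calculation arrives at a barrier that comes to 18.7 kcal/mol in electronic energy above the separated molecules at ωB97X-D/def2-SVP//B3LYP-D3(BJ)/def2-SVP in the gas phase. Another functional, this time with the other basis set, brings a barrier that comes to 20.9 kcal/mol in electronic energy above the separated molecules at ωB97M-V/def2-TZVP//B3LYP-D3(BJ)/def2-SVP in the gas phase. The remaining level, with its own basis set, gives a barrier that comes to 19.0 kcal/mol in electronic energy above the separated molecules at M06-2X/6-311+G(d,p)//B3LYP-D3(BJ)/def2-SVP in the gas phase.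

Now the two ends of the path, reactants against product. The drawn step carries a -69.0 kcal/mol reaction energy in electronic energy between the separate, relaxed molecules of the two sides at B3LYP-D3(BJ)/def2-SVP in the gas phase. Next in the same order stand a -78.6 kcal/mol reaction energy in electronic energy between the separate, relaxed molecules of the two sides at PBE0-D3(BJ)/def2-SVP//B3LYP-D3(BJ)/def2-SVP in the gas phase and a -72.6 kcal/mol reaction energy in electronic energy between the separate, relaxed molecules of the two sides at PBE0-D3(BJ)/def2-TZVP//B3LYP-D3(BJ)/def2-SVP in the gas phase. Then come a -74.7 kcal/mol reaction energy in electronic energy between the separate, relaxed molecules of the two sides at ωB97X-D/def2-SVP//B3LYP-D3(BJ)/def2-SVP in the gas phase and a -68.2 kcal/mol reaction energy in electronic energy between the separate, relaxed molecules of the two sides at ωB97M-V/def2-TZVP//B3LYP-D3(BJ)/def2-SVP in the gas phase. The remaining level gives a -66.6 kcal/mol reaction energy in electronic energy between the separate, relaxed molecules of the two sides at M06-2X/6-311+G(d,p)//B3LYP-D3(BJ)/def2-SVP in the gas phase.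

Back to the barrier, and to the gap at each level, taken in the same order. For the opening single point, set against B3LYP-D3(BJ)/def2-SVP, PBE0-D3(BJ)/def2-SVP//B3LYP-D3(BJ)/def2-SVP lowers the barrier, counted from the separated molecules, by 1.8 kcal/mol; both barriers are in electronic energy in the gas phase. With the other basis set, set against B3LYP-D3(BJ)/def2-SVP, PBE0-D3(BJ)/def2-TZVP//B3LYP-D3(BJ)/def2-SVP raises the barrier, counted from the separated molecules, by 1.4 kcal/mol; both barriers are in electronic energy in the gas phase. For the next functional, set against B3LYP-D3(BJ)/def2-SVP, ωB97X-D/def2-SVP//B3LYP-D3(BJ)/def2-SVP raises the barrier, counted from the separated molecules, by 4.6 kcal/mol; both barriers are in electronic energy in the gas phase. Then, set against B3LYP-D3(BJ)/def2-SVP, ωB97M-V/def2-TZVP//B3LYP-D3(BJ)/def2-SVP raises the barrier, counted from the separated molecules, by 6.8 kcal/mol; both barriers are in electronic energy in the gas phase. And for the remaining level, set against B3LYP-D3(BJ)/def2-SVP, M06-2X/6-311+G(d,p)//B3LYP-D3(BJ)/def2-SVP raises the barrier, counted from the separated molecules, by 4.9 kcal/mol; both barriers are in electronic energy in the gas phase.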